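On seeing `C=C[C:6]1=[C:1]([NH2:2])[N:5]1C`, the forecaster thought of a small nitrogen ring that should be eager to open. It reasoned that the ring nitrogen's lone pair and the double bond inside the ring would sit uneasily side by side. The forecaster judged that such a reactant would have every reason to give way.

What do the drawings alone say? The ring of the reactant has three members: C1, C6 and N5. C1 bears the amino nitrogen N2, C6 bears a vinyl group, and N5 bears a methyl group. In the step N5-C1 breaks, and the open chain `C=C/[C:6]([C-:1]=[NH2+:2])=[N:5]\C` is left, drawn with a formal negative charge on C1 and a formal positive charge on N2. The whole change, with labels, is `C=C[C:6]1=[C:1]([NH2:2])[N:5]1C>>C=C/[C:6]([C-:1]=[NH2+:2])=[N:5]\C`.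

How easily should the bond part? The forecaster reasoned that the amino lone pair on N2 would push toward C1 while N5-C1 stretches. It reasoned that the electrons of the ring double bond would shift toward N5 and C6, so that the ring nitrogen would leave as part of an imine. The forecaster argued that the vinyl group would carry the conjugation along the open chain. The forecaster therefore expected a barrier of low height.

Where should the saddle point lie? The forecaster reasoned that an uneasy reactant and a conjugated product should make the step release much energy. It inferred that the transition state would then look like the reactant, with N5-C1 stretched but the ring still recognisable, and it guessed an early transition state.

Now to the geometry of the calculation. The optimised reactant has an N5-C1 distance of 1.43 Å at the reactant end of the path, and the saddle point shows an N5-C1 distance of 1.79 Å at the transition state. On this length, the forecast of 1.90 Å for N5-C1 came out 0.11 Å too long, which counts as a hit. The motion across the saddle point carries a single imaginary frequency of 262i cm-1, and the path runs in one stage.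

How far have the bonds come at that point? A word on terms is needed here: by bond order is meant the Wiberg bond order in the IAO basis, by charge the IAO charge, at B3LYP-D3(BJ)/def2-SVP. The breaking bond keeps a bond order of 0.68 for N5-C1 at the transition state, beside a bond order of 1.33 for C1-N2. The two remaining ring bonds show a bond order of 1.59 for C1-C6 and a bond order of 1.16 for N5-C6. Measured against its whole change, N5-C1 has made 34% of its change in bond order. As to the place of the saddle point on the path, the blind forecast that the transition state would be early holds: this is an early transition state.

What does the opening release, and what does it cost? For the energies, barriers are counted from the minimum at the reactant end of the path; unless something else is named they are given in electronic energy, in the gas phase, at ωB97M-V/def2-TZVP//B3LYP-D3(BJ)/def2-SVP. Across the whole step the calculation finds a reaction energy of -18.9 kcal/mol in electronic energy between the minima at the two ends of the path at ωB97M-V/def2-TZVP//B3LYP-D3(BJ)/def2-SVP in the gas phase. The climb to the saddle point comes out as a 14.7 kcal/mol barrier in electronic energy above the minimum at the reactant end of the path at ωB97M-V/def2-TZVP//B3LYP-D3(BJ)/def2-SVP in the gas phase. The blind forecast of 9.0 kcal/mol for the barrier in electronic energy above the minimum at the reactant end of the path at ωB97M-V/def2-TZVP//B3LYP-D3(BJ)/def2-SVP in the gas phase came out 5.7 kcal/mol too low.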